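The vinyl member: `C=C/[CH:4]=[N+:3](/C)[O-:6].FC(F)C[C:2]#[CH:1]>>C=C[C@@H:4]1[N:3](C)[O:6][C:2](CC(F)F)=[CH:1]1`

The methyl member: `C/[CH:4]=[N+:3](/C)[O-:6].FC(F)C[C:2]#[CH:1]>>C[C@@H:4]1[N:3](C)[O:6][C:2](CC(F)F)=[CH:1]1`

As drawn, from left to right, either reaction is a 1,3-dipolar cycloaddition of a nitrone to an alkyne.

One group differs: the substituent on C4 of the nitrone, a vinyl group in the vinyl member and a methyl group in the methyl member. That group sits directly on C4, a reacting atom. The rest of the nitrone is the same in both: a hydrogen on C4, a methyl group on N3, a double bond between C4 and N3, formal plus charge on N3, formal minus charge on O6. The alkyne partner is also shared. It is terminal: C1 carries a hydrogen, and C2 carries a methylene attached to a carbon with two fluorines and one hydrogen.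

Both members form the same two bonds, C4-C1 and O6-C2, and nothing is drawn as breaking. C4-N3 drops to a single bond. C1-C2 goes from triple to double. Each product is a neutral five-membered ring, running O6, N3, C4, C1, C2 and back to O6, with its one ring double bond at C1-C2. C4 is now a stereocentre carrying the varied group. In the vinyl member, the vinyl double bond is untouched as drawn.

Two barriers that lie 1.0 kcal/mol or less apart count as too close to call; each structure is the one optimised at B3LYP-D3(BJ)/def2-SVP, whatever the level of its energy; the two barriers have the same kind of zero: the separated molecules; every barrier below is an electronic energy in the gas phase.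

At B3LYP/def2-SVP, the vinyl member has a barrier of 15.1 kcal/mol and the methyl member one of 12.6 kcal/mol, a gap of 2.5 kcal/mol with the methyl member as the lower.

The barriers at B3LYP-D3(BJ)/def2-SVP are 7.3 kcal/mol for the vinyl member and 5.2 kcal/mol for the methyl member: the methyl member has the lower barrier, by 2.1 kcal/mol.

Between B3LYP/def2-SVP and B3LYP-D3(BJ)/def2-SVP the two barriers move by -7.8 kcal/mol (the vinyl member) and -7.4 kcal/mol (the methyl member); the gap, the methyl member's barrier less the vinyl member's, goes from -2.5 kcal/mol to -2.1 kcal/mol: a move of 0.4 kcal/mol.

Over 438 counted pairs, made of 420 reactions of this class, a barrier's move has a median size of 7.5 kcal/mol, a gap's move one of 0.6 kcal/mol, and eight of ten gaps move by no more than 1.2 kcal/mol; of the 279 pairs whose gap is called at B3LYP/def2-SVP, the order at B3LYP-D3(BJ)/def2-SVP is the same in 239, the reverse in 2 and too close to call in 38; this pair is one of those counted.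

As for a further pair of this class, the gap at B3LYP-D3(BJ)/def2-SVP is estimated as the gap at B3LYP/def2-SVP, plus or minus 1.2 kcal/mol in eight cases of ten; a single barrier is another matter: its median move, 7.5 kcal/mol, is at least twice the gap's, 0.6 kcal/mol; how true either level is lies outside these numbers.

The gap of this pair moves by 0.4 kcal/mol, which lies within the 1.2 kcal/mol that covers eight cases of ten; the pair's order holds: the methyl member has the lower barrier at B3LYP/def2-SVP and at B3LYP-D3(BJ)/def2-SVP.

How often such an estimate holds was counted on some computed cases of the class; for further cases it may hold less often.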